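Take `C[C:5]#[N+:8][CH2-:2].CO[C:9]#[C:3]C>>CO[C:9]1=[C:3](C)[CH2:2][N:8]=[C:5]1C` and begin with the bonds. Two have to be made, C5-C9 and C2-C3, and none drawn has to break. C9-C3 stands as a triple bond in `C[C:3]#[C:9]OC` and as a double bond in `CO[C:9]1=[C:3](C)[CH2:2][N:8]=[C:5]1C`, and C5-N8 likewise goes from a triple bond to a double bond. Look at the ends of the other partner too: in `[CH2-:2][N+:8]#[C:5]C`, C2 carries the formal negative charge and N8 the formal positive one. Where do those charges go? In the product every atom is drawn neutral. That product carries a five-membered ring. A methyl group stands on C5, another on C3, and a methoxy group on C9.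

As drawn, from left to right, this step is a 1,3-dipolar cycloaddition of a nitrile ylide to an alkyne.

Now you have the structures, and two questions are open. How high is the barrier of this step? And which number do you mean when you say the barrier, given that one saddle point can be quoted in several ways? Fix the reading before any number: unless the sentence names something else, read every energy as electronic energy at ωB97M-V/def2-TZVP on geometries from B3LYP-D3(BJ)/def2-SVP in the gas phase and every barrier as measured from the separated molecules.

Start with the bare electronic energy, where the calculation gives a 9.4 kcal/mol barrier above the separated molecules, in electronic energy at ωB97M-V/def2-TZVP//B3LYP-D3(BJ)/def2-SVP in the gas phase. Add the zero-point energy and you have a 10.0 kcal/mol barrier above the separated molecules, in electronic energy with zero-point energy at ωB97M-V/def2-TZVP//B3LYP-D3(BJ)/def2-SVP in the gas phase. What about enthalpy? There you read a 9.6 kcal/mol barrier above the separated molecules, in enthalpy at ωB97M-V/def2-TZVP//B3LYP-D3(BJ)/def2-SVP in the gas phase. Now go to free energy, where the same saddle point carries a 22.5 kcal/mol barrier above the separated molecules, in free energy (harmonic, 1 atm) at ωB97M-V/def2-TZVP//B3LYP-D3(BJ)/def2-SVP in the gas phase. Change the treatment of the low modes and you get a 22.6 kcal/mol barrier above the separated molecules, in free energy (low modes after Grimme, 1 atm) at ωB97M-V/def2-TZVP//B3LYP-D3(BJ)/def2-SVP in the gas phase.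

Next comes the standard state. For dissolved molecules, a standard state is the fixed reference concentration, the same for every species, at which a free energy is quoted. With that choice you find a 20.6 kcal/mol barrier above the separated molecules, in free energy (harmonic, 1 M) at ωB97M-V/def2-TZVP//B3LYP-D3(BJ)/def2-SVP in the gas phase, and with the low-mode treatment as well, a 20.7 kcal/mol barrier above the separated molecules, in free energy (low modes after Grimme, 1 M) at ωB97M-V/def2-TZVP//B3LYP-D3(BJ)/def2-SVP in the gas phase.

Now keep every geometry where it is and change only the level of theory. What do the levels give side by side? With the saddle point and the minima on both sides kept as optimised at B3LYP-D3(BJ)/def2-SVP, the barrier in electronic energy above the separated molecules in the gas phase comes to 6.7 kcal/mol at B3LYP-D3(BJ)/def2-SVP, 11.1 kcal/mol at B3LYP/6-31G(d), 5.3 kcal/mol at B3LYP-D3(BJ)/6-31G(d), 9.6 kcal/mol at M06-2X/def2-TZVP and 9.4 kcal/mol at ωB97M-V/def2-TZVP. How does each one stand against the level of the geometries? First, with B3LYP-D3(BJ)/def2-SVP as the reference, B3LYP/6-31G(d)//B3LYP-D3(BJ)/def2-SVP gives a barrier, counted from the separated molecules, that is 4.4 kcal/mol higher, in electronic energy in the gas phase. Next, with B3LYP-D3(BJ)/def2-SVP as the reference, B3LYP-D3(BJ)/6-31G(d)//B3LYP-D3(BJ)/def2-SVP gives a barrier, counted from the separated molecules, that is 1.4 kcal/mol lower, in electronic energy in the gas phase. Then, with B3LYP-D3(BJ)/def2-SVP as the reference, M06-2X/def2-TZVP//B3LYP-D3(BJ)/def2-SVP gives a barrier, counted from the separated molecules, that is 2.9 kcal/mol higher, in electronic energy in the gas phase.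

Last comes the medium. What does a continuum model do to the barrier? Going from the gas phase to a conductor-like polarizable continuum model of acetonitrile at B3LYP-D3(BJ)/def2-SVP, in electronic energy, raises the barrier, counted from the separated molecules, by 2.0 kcal/mol, and going from the gas phase to the SMD (solvation model based on density) continuum model of acetonitrile at B3LYP-D3(BJ)/def2-SVP, in electronic energy, raises the barrier, counted from the separated molecules, by 1.9 kcal/mol. For the second solvent, going from the gas phase to a conductor-like polarizable continuum model of toluene at B3LYP-D3(BJ)/def2-SVP, in electronic energy, raises the barrier, counted from the separated molecules, by 1.1 kcal/mol, and going from the gas phase to the SMD (solvation model based on density) continuum model of toluene at B3LYP-D3(BJ)/def2-SVP, in electronic energy, raises the barrier, counted from the separated molecules, by 1.4 kcal/mol.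

Where does the step lead? The step ends with a reaction energy of -92.6 kcal/mol between the minima at the two ends of the path, in electronic energy at B3LYP-D3(BJ)/def2-SVP in the gas phase. The path closes with a reaction energy of -98.7 kcal/mol between the minima at the two ends of the path, in electronic energy at ωB97M-V/def2-TZVP//B3LYP-D3(BJ)/def2-SVP in the gas phase.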